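The question is how the four rival cycloadditions of one diene and one imine compare in barrier and in transition state. The diene `C/[CH:9]=[CH:1]\[CH:5]=[CH2:4]` carries a methyl group on its end carbon C9, while its other end, C4, is a bare methylene end. The imine `C/[N:6]=[CH:2]/c1ccncc1` carries a pyridyl group on C2 and a methyl group on N6. Two pairings of these ends are open. On the meta paths, C4-C2 and C9-N6 form, as drawn in `C/[CH:9]=[CH:1]\[CH:5]=[CH2:4].C/[N:6]=[CH:2]/c1ccncc1>>C[C@H:9]1[CH:1]=[CH:5][CH2:4][C@H:2](c2ccncc2)[N:6]1C`. On the ortho paths, C9-C2 and C4-N6 form, as drawn in `C/[CH:9]=[CH:1]\[CH:5]=[CH2:4].C/[N:6]=[CH:2]/c1ccncc1>>C[C@H:9]1[CH:1]=[CH:5][CH2:4][N:6](C)[C@H:2]1c1ccncc1`. In both pairings C2-N6, C1-C9 and C4-C5 drop to single bonds and C1-C5 rises to a double bond. Each pairing comes as an endo path and an exo path, and the reacting atoms form a ring of six atoms at each transition state.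

The forecaster reasoned that the imine carbon C2 would carry the larger coefficient of the empty orbital. It reasoned that the methyl group on C9 would make the remote C4 the most nucleophilic carbon. The forecaster thought that pairing C4 with C2 and C9 with N6 would be the best orbital match. It argued that the ortho pairing would bring the two largest substituents together at adjacent ring positions. The forecaster expected that both meta paths would lie below both ortho paths. The forecaster thought that the pyridyl ring would offer only weak overlap with the diene. The forecaster expected that exo would lie slightly below endo for each pairing, with endo ortho the worst case of all.

For the energies, unless the sentence names something else, read every energy as electronic energy at ωB97M-V/def2-TZVP on geometries from B3LYP-D3(BJ)/def2-SVP in the gas phase and every barrier as measured from the separated molecules. The blind forecast that the barriers would rise in the order the exo meta path, the endo meta path, the exo ortho path and the endo ortho path does not hold: in rising order of the barrier in electronic energy above the separated molecules at ωB97M-V/def2-TZVP//B3LYP-D3(BJ)/def2-SVP in the gas phase: the exo meta path, 28.4 kcal/mol, and the exo ortho path, 28.7 kcal/mol, about the same; the endo ortho path, 32.5 kcal/mol, and the endo meta path, 32.8 kcal/mol, about the same.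

Now each transition state in turn, and the bond orders are of Wiberg's kind, in the IAO basis, at B3LYP-D3(BJ)/def2-SVP. The endo meta saddle point shows C4-C2 at 2.27 Å and C9-N6 at 2.04 Å at the transition state of the endo meta path. As for the forming bonds, C4-C2 stands at 34% of its change in bond order, and C9-N6 stands at 47% of its change in bond order. Of its place on the path, the transition state of the endo meta path is central.

The exo meta structure has C4-C2 at 2.53 Å and C9-N6 at 1.90 Å at the transition state of the exo meta path. In bond order, C4-C2 stands at 26% of its change in bond order, and C9-N6 stands at 52% of its change in bond order. The calculation adds that at the transition state of the exo meta path, C4-C2 is less advanced than C9-N6, and the transition state of the exo meta path is early.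

In the ortho pairing the bonds to watch are C9-C2 and C4-N6. The exo ortho structure has C9-C2 at 2.99 Å and C4-N6 at 1.79 Å at the transition state of the exo ortho path. Here C9-C2 stands at 15% of its change in bond order, and C4-N6 stands at 57% of its change in bond order. Accordingly, C4-N6 is further along than C9-C2 at the transition state of the exo ortho path, and the transition state of the exo ortho path is early.

The endo ortho saddle point shows C9-C2 at 2.58 Å and C4-N6 at 1.84 Å at the transition state of the endo ortho path. Its bond orders give this: C9-C2 stands at 22% of its change in bond order, and C4-N6 stands at 56% of its change in bond order. Likewise, C4-N6 is further along than C9-C2 at the transition state of the endo ortho path, and the transition state of the endo ortho path is early.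

Now the verdict on the barriers. For the two exo paths, the barrier in electronic energy above the separated molecules at ωB97M-V/def2-TZVP//B3LYP-D3(BJ)/def2-SVP in the gas phase of the exo meta path and that of the exo ortho path lie 0.3 kcal/mol apart, which counts as about the same. The exo meta path and the exo ortho path lie too close to name a winner. Turning to the endo meta path, the barrier in electronic energy above the separated molecules at ωB97M-V/def2-TZVP//B3LYP-D3(BJ)/def2-SVP in the gas phase of the exo meta path lies 4.4 kcal/mol below that of the endo meta path. For the endo ortho path, the barrier in electronic energy above the separated molecules at ωB97M-V/def2-TZVP//B3LYP-D3(BJ)/def2-SVP in the gas phase of the endo ortho path lies 4.1 kcal/mol above that of the exo meta path. The series as a whole has a range of 4.4 kcal/mol between the lowest and the highest value of the barrier in electronic energy above the separated molecules at ωB97M-V/def2-TZVP//B3LYP-D3(BJ)/def2-SVP in the gas phase in the series.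

On the product side, the endo meta path comes to a reaction energy of -31.7 kcal/mol in electronic energy between the separate, relaxed molecules of the two sides at ωB97M-V/def2-TZVP//B3LYP-D3(BJ)/def2-SVP in the gas phase on the endo meta path. The exo meta path has a reaction energy of -32.5 kcal/mol in electronic energy between the separate, relaxed molecules of the two sides at ωB97M-V/def2-TZVP//B3LYP-D3(BJ)/def2-SVP in the gas phase on the exo meta path. The exo ortho path shows a reaction energy of -31.1 kcal/mol in electronic energy between the separate, relaxed molecules of the two sides at ωB97M-V/def2-TZVP//B3LYP-D3(BJ)/def2-SVP in the gas phase on the exo ortho path. The endo ortho path comes to a reaction energy of -32.9 kcal/mol in electronic energy between the separate, relaxed molecules of the two sides at ωB97M-V/def2-TZVP//B3LYP-D3(BJ)/def2-SVP in the gas phase on the endo ortho path.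

For the meta paths the calculation also has a barrier on the endo meta path of 26.0 kcal/mol in electronic energy above the separated molecules at B3LYP-D3(BJ)/def2-SVP in the gas phase and a barrier on the exo meta path of 21.7 kcal/mol in electronic energy above the separated molecules at B3LYP-D3(BJ)/def2-SVP in the gas phase. For the ortho paths it has a barrier on the exo ortho path of 19.8 kcal/mol in electronic energy above the separated molecules at B3LYP-D3(BJ)/def2-SVP in the gas phase and a barrier on the endo ortho path of 24.6 kcal/mol in electronic energy above the separated molecules at B3LYP-D3(BJ)/def2-SVP in the gas phase.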